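`C[CH:2]=[C:3]=O.Fc1cc(F)cc([CH:5]=[O:9])c1>>C[C@H:2]1[C:3](=O)[O:9][C@H:5]1c1cc(F)cc(F)c1`

`C[CH:2]=[C:3]=O.COc1ccccc1[CH:5]=[O:9]>>COc1ccccc1[C@@H:5]1[C@H:2](C)[C:3](=O)[O:9]1`

As drawn, from left to right, either reaction is a [2+2] cycloaddition of a ketene with a carbonyl compound to a beta-lactone.

Both the 3,5-difluorophenyl member and the 2-methoxyphenyl member start from the same ketene, in which C3 is double-bonded to C2 and to an oxygen, and C2 carries a methyl group and a hydrogen. The partner in each is an aryl aldehyde: C5 carries a hydrogen and an aryl ring and is double-bonded to O9. In both reactions two bonds form, C2-C5 and C3-O9, and none breaks. C2-C3 drops to a single bond, C5-O9 drops to a single bond, and C3 keeps its double bond to the ketene oxygen. The one change between the members is the aryl group on C5, an atom that gains a bond. In the 3,5-difluorophenyl member this ring carries two fluorine atoms, each separated by one ring carbon from the ring carbon bound to C5. In the 2-methoxyphenyl member it carries one methoxy group, on a ring carbon directly next to the ring carbon bound to C5. Each product is a beta-lactone whose four-membered ring holds three carbons and one oxygen. In this ring C2 bears the methyl group, C5 bears the aryl group, and O9 links C3 to C5.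

No structure is optimised anew in the solvent model: the geometries are the gas-phase ones; the numbers compared are electronic energies at B3LYP-D3(BJ)/def2-SVP; for either member a barrier is the height above the separated molecules; no lower barrier is named where the two lie within 1.0 kcal/mol.

In the gas phase the barrier is 18.8 kcal/mol for the 3,5-difluorophenyl member and 16.9 kcal/mol for the 2-methoxyphenyl member, a gap of 1.9 kcal/mol with the 2-methoxyphenyl member as the lower.

The barriers in a conductor-like polarizable continuum model of toluene are 19.0 kcal/mol for the 3,5-difluorophenyl member and 16.9 kcal/mol for the 2-methoxyphenyl member; the gap is 2.1 kcal/mol, and the lower barrier is the 2-methoxyphenyl member's.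

The change from the gas phase to the conductor-like model of toluene moves the 3,5-difluorophenyl member's barrier by +0.2 kcal/mol and the 2-methoxyphenyl member's by 0.0 kcal/mol; the gap between the two, counted as the 2-methoxyphenyl member's barrier less the 3,5-difluorophenyl member's, changes from -1.9 kcal/mol to -2.1 kcal/mol, by 0.2 kcal/mol.

For the 458 pairs counted in this class, which 356 reactions make up, a gap moves by 0.3 kcal/mol in the median where a barrier moves by 0.5 kcal/mol (sizes alone), and by 0.7 kcal/mol or less in eight pairs of ten; of the 335 pairs whose gap is called in the gas phase, the order in the conductor-like model of toluene is the same in 318, the reverse in none and too close to call in 17; the count takes in this pair too.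

As for a further pair of this class, the estimate of the gap in the conductor-like model of toluene is the gap in the gas phase, to within 0.7 kcal/mol in eight cases of ten; a barrier by itself moves by 0.5 kcal/mol in the median, more than a gap (0.3 kcal/mol) but less than twice as far; the 0.7 kcal/mol comes from the spread of the gaps' moves and says nothing of the error of the continuum model.

This pair's own move of the gap, 0.2 kcal/mol, lies within the 0.7 kcal/mol that covers eight cases of ten; the 2-methoxyphenyl member has the lower barrier in the gas phase and in the conductor-like model of toluene alike: the order holds.

How often such an estimate holds was counted on some computed cases of the class; for further cases it may hold less often.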